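In `Fc1ccc([C:4]#[N+:6][O-:5])cc1.COC(=O)[C:8]#[C:2]C(F)(F)F>>COC(=O)[c:8]1[o:5][n:6][c:4](-c2ccc(F)cc2)[c:2]1C(F)(F)F`, two bonds have to form, C4-C2 and O5-C8, and none has to break outright. The surroundings of the reacting atoms can be read off the drawing: C4 carries the fluorophenyl ring, C2 the trifluoromethyl group and C8 the methyl ester group. As drawn, from left to right, this step is a 1,3-dipolar cycloaddition of a nitrile oxide to an alkyne. Partner A is `[O-:5][N+:6]#[C:4]c1ccc(F)cc1`, which bears C4, O5 and N6, and partner B is `COC(=O)[C:8]#[C:2]C(F)(F)F`, which bears C2 and C8. In partner A, N6 carries a formal positive charge and O5 a formal negative charge, and C4-N6 is drawn as a triple bond. In partner B, C2-C8 is drawn as a triple bond. The product holds all five atoms, O5, N6, C4, C2 and C8, in one ring, with N6-O5, C4-N6 and C2-C8 as ring bonds. This drawing leaves several questions open. How long are the two new bonds at the transition state, and how far have they come? What has happened by then to the three bonds already present? Which partner gives up electrons? How high is the barrier, and where does the step end?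

The optimised transition state, a saddle point with a single imaginary frequency of 362i cm-1, has C4-C2 at 2.22 Å and O5-C8 at 2.27 Å at the transition state. In the finished ring, the calculation has C4-C2 at 1.44 Å at the product end of the path and O5-C8 at 1.34 Å. Bond orders are Wiberg bond orders in the IAO basis and charges are IAO charges. On the new bonds, the bond order of C4-C2 at the transition state, 0.26, is larger than that of O5-C8, 0.20. C4-C2 has made 22% of its change in bond order at the transition state, and O5-C8 has made 17% of its change in bond order. The pair is described by a synchronicity of 0.89 at the transition state. The bonds already present in the reactants appear at the saddle point with a bond order of 1.44 for N6-O5 at the transition state, a bond order of 2.09 for C4-N6 and a bond order of 2.49 for C2-C8. As for the position between reactants and product, the transition state is early, and the path has a single stage.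

Energies are given in electronic energy with zero-point energy at B3LYP-D3(BJ)/def2-SVP in the gas phase, unless something else is named, and a barrier is counted from the complex of the two partners. The question of electron flow can be taken up from the frontier orbitals of the two partners, where the gap from the HOMO of partner A to the LUMO of partner B, 4.4 eV, is smaller than the gap from the HOMO of partner B to the LUMO of partner A, 6.8 eV. The charges at the saddle point address the same question: partner A has given up 0.11 e of charge at the transition state, and partner B has taken up 0.11 e of charge at the transition state.

The energy of the step remains. To reach the saddle point, the calculation gives a barrier in electronic energy with zero-point energy above the complex of the two partners at B3LYP-D3(BJ)/def2-SVP in the gas phase that comes to 16.0 kcal/mol. The step ends with a -69.2 kcal/mol reaction energy in electronic energy with zero-point energy between the minima at the two ends of the path at B3LYP-D3(BJ)/def2-SVP in the gas phase.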